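`N#C[C:1]1=[C:7](c2cccc(F)c2)[C@H:5]2O[C@@H:8]1[CH:9]=[CH:6]2`

Two pairs of bonds are open to cleavage, C5-C6 with C8-C9 or C5-C7 with C8-C1, and all four stand in the one bicycle `N#C[C:1]1=[C:7](c2cccc(F)c2)[C@H:5]2O[C@@H:8]1[CH:9]=[CH:6]2`. Its bridgeheads C5 and C8 are joined by three bridges: the oxygen atom, the unsubstituted two-carbon unit of C6 and C9, and the two-carbon unit of C7 and C1, where C7 bears the fluorophenyl group and C1 the cyano group. Each pair of cleavages removes one two-carbon bridge and keeps the other in a five-membered furan ring, with the oxygen still bound to C5 and C8.

The path named loss of less substituted bridge is `N#C[C:1]1=[C:7](c2cccc(F)c2)[C@H:5]2O[C@@H:8]1[CH:9]=[CH:6]2>>N#C[c:1]1[c:7](-c2cccc(F)c2)[cH:5]o[cH:8]1.[CH:6]#[CH:9]`. C5-C6 and C8-C9 break there, and C9-C6 ends as the triple bond of acetylene. The furan ring keeps both substituents: C5-C7 and C1-C8 rise to double bonds, and C7-C1 drops to a single bond. The path named loss of more substituted bridge is `N#C[C:1]1=[C:7](c2cccc(F)c2)[C@@H:5]2O[C@H:8]1[CH:9]=[CH:6]2>>N#C[C:1]#[C:7]c1cccc(F)c1.o1[cH:5][cH:6][cH:9][cH:8]1`. Here C5-C7 and C8-C1 break, and C1-C7 ends as a triple bond between the carbons that bear the cyano and fluorophenyl groups. C5-C6 and C9-C8 rise to double bonds, C6-C9 drops to a single bond, and the furan that forms carries no substituent. The two paths are drawn from mirror images of the bicycle, but either enantiomer can take either path.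

Three things are open. How far have the breaking bonds come at each saddle point? How high does each saddle point stand above the shared reactant? And how do the charges on the departing carbons compare?

The account of bond change needs a convention, and here the bond orders are of Wiberg's kind, in the IAO basis and the charges are IAO charges, at B3LYP-D3(BJ)/def2-SVP. On the way to acetylene, C5-C6 stands at 62% of its change in bond order at the transition state of the loss of less substituted bridge path, while C8-C9 stands at 60% of its change in bond order. As for the two breaking bonds of this path, C5-C6 and C8-C9 are about equally far along at the transition state of the loss of less substituted bridge path. On the way to the parent furan, C5-C7 stands at 54% of its change in bond order at the transition state of the loss of more substituted bridge path, and C8-C1 stands at 66% of its change in bond order.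

How high are these two saddle points? Unless something else is named, an energy here is an electronic energy at ωB97M-V/def2-TZVP on geometries from B3LYP-D3(BJ)/def2-SVP in the gas phase, and a barrier is counted from the reactant at its lowest located minimum. For the two heights, from the loss of more substituted bridge path to the loss of less substituted bridge path the barrier in electronic energy above the reactant at its lowest located minimum at ωB97M-V/def2-TZVP//B3LYP-D3(BJ)/def2-SVP in the gas phase goes up by 3.5 kcal/mol, from 39.7 kcal/mol to 43.2 kcal/mol. The loss of more substituted bridge path is favoured over the loss of less substituted bridge path, of the paths computed.

Where do the two saddle points stand along their paths, and what do their atoms carry? As for position, the transition state is late in both paths. At the bridgeheads, which both paths share, the two paths are about the same in the charge on C5 and the charge on C8, all at the transition state. The departing bridges come next. The departing acetylene unit carries -0.21 e on C9 at the transition state of the loss of less substituted bridge path and -0.21 e on C6. The departing alkyne unit carries -0.12 e on C1 at the transition state of the loss of more substituted bridge path and -0.01 e on C7.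

Turning to the products, the reaction energy in electronic energy between the separate, relaxed molecules of the two sides at ωB97M-V/def2-TZVP//B3LYP-D3(BJ)/def2-SVP in the gas phase on the loss of less substituted bridge path, 19.2 kcal/mol, is higher than that on the loss of more substituted bridge path, 18.0 kcal/mol. For the reader weighing how far the gap hangs on the method, the barrier in electronic energy above the reactant at its lowest located minimum at B3LYP-D3(BJ)/def2-SVP in the gas phase on the loss of less substituted bridge path, 39.6 kcal/mol, is higher than that on the loss of more substituted bridge path, 32.9 kcal/mol.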